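`COc1ccc([C@:4]2(C)[CH:6]=[CH:7][O:5]2)cc1>>COc1ccc(/[C:4](C)=[CH:6]/[CH:7]=[O:5])cc1`

`CC(C)(C)[C@:4]1(C)[CH:6]=[CH:7][O:5]1>>CC(C)(C)/[C:4](C)=[CH:6]/[CH:7]=[O:5]`

Each of the two reactions drawn here, read from left to right, is a four-electron ring opening of a 2H-oxete.

Both reactions start from the same small ring: four members, three carbons and one oxygen, with one carbon-carbon double bond inside it and a methyl group on its saturated carbon. The labels run alike in both: C4 is that saturated carbon, O5 the oxygen bonded to it, and C6 and C7 the two doubly bonded carbons, with C6 attached to C4 and C7 attached to O5. The bond changes are shared as well. O5-C4 breaks, and the ring opens; no bond forms between atoms that were apart. O5-C7 rises to a double bond. C6-C4 rises to a double bond. C7-C6 drops to a single bond. The one thing changed is the second group on C4. The 4-methoxyphenyl member carries a benzene ring there, with a methoxy group at the position opposite its link to C4. The tert-butyl member carries a carbon bearing three methyl groups. Either group is bonded directly to a reacting atom, the carbon that gives up its bond to O5. Each product is an open-chain aldehyde: C7, still carrying its hydrogen, is the aldehyde carbon and O5 its oxygen, while the carbon-carbon double bond now lies between C6 and C4.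

The level and the medium stay the same throughout: B3LYP-D3(BJ)/def2-SVP, in the gas phase; no structure is optimised anew for the other kind of energy: geometries and harmonic frequencies are those of B3LYP-D3(BJ)/def2-SVP; both members' barriers are counted from the reactant at its lowest located minimum; gaps of 1.0 kcal/mol or less are left uncalled; 298.15 K and 1 atm, ideal gas, are the conditions of the free energies. In electronic energy the calculation gives 16.8 kcal/mol for the 4-methoxyphenyl member and 23.9 kcal/mol for the tert-butyl member, a gap of 7.1 kcal/mol with the 4-methoxyphenyl member as the lower. The 4-methoxyphenyl member's barrier stands at 16.0 kcal/mol and the tert-butyl member's at 22.3 kcal/mol in free energy: the 4-methoxyphenyl member has the lower one, by 6.3 kcal/mol. Between electronic energy and free energy the two barriers move by -0.8 kcal/mol (the 4-methoxyphenyl member) and -1.6 kcal/mol (the tert-butyl member); with its sign, as the tert-butyl member's barrier less the 4-methoxyphenyl member's, the gap reads +7.1 kcal/mol and then +6.3 kcal/mol: a move of 0.8 kcal/mol. Over 368 counted pairs, made of 264 reactions of this class, by size, the median move is 1.9 kcal/mol for a barrier and 0.4 kcal/mol for a gap, and eight gaps of ten move by 1.0 kcal/mol or less; where the gap is called in electronic energy, in 296 pairs, the order holds in free energy in 282, turns in none and is too close to call in 14; this pair is one of those counted. Turning to a further pair of the class, the estimate of the gap in free energy is the gap in electronic energy, to within 1.0 kcal/mol in eight cases of ten; a single barrier is another matter: its median move, 1.9 kcal/mol, is at least twice the gap's, 0.4 kcal/mol; what is counted is how the change of the kind of energy carries through a pair, not the error of the harmonic treatment. This pair's gap moves by 0.8 kcal/mol, within the 1.0 kcal/mol that eight of ten keep; the order of the two holds, with the 4-methoxyphenyl member the lower in electronic energy as in free energy.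

How often such an estimate holds was counted on some computed cases of the class; for further cases it may hold less often.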